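Look first at what sits on the reacting atoms of `COC(=O)[C:4]1=[C:5](c2cc(F)cc(F)c2)[C@@H:2]2[CH:1]=[CH:6][C@H:8]1O2`. C4 carries the ester group and C5 carries a phenyl ring with a fluorine at both meta positions. These two carbons share a double bond. C5 is joined to C2 and C4 is joined to C8, and each of C2 and C8 holds one hydrogen and the bridging oxygen. C2 and C8 are also linked through C1 and C6, which share the second double bond of the molecule. The skeleton is a bicycle: a six-membered carbon ring spanned by one oxygen bridge, with two five-membered rings sharing that oxygen.

Here is the step as drawn: `COC(=O)[C:4]1=[C:5](c2cc(F)cc(F)c2)[C@H:2]2O[C@@H:8]1[CH:6]=[CH:1]2>>COC(=O)[C:4]#[C:5]c1cc(F)cc(F)c1.o1[cH:2][cH:1][cH:6][cH:8]1`.

The step drawn here, read from left to right, is a retro-Diels-Alder loss of an alkyne from a 7-oxanorbornadiene to a furan.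

What has to happen to the bonds? C2-C5 and C8-C4 break, and those are the only two bonds that are lost. C4-C5 ends as the triple bond of `COC(=O)C#Cc1cc(F)cc(F)c1`. In the ring that stays, C2-C1 and C6-C8 gain double-bond character and C1-C6 drops to a single bond, and this ring, with its oxygen, leaves as `c1ccoc1`. Notice that the two breaking bonds are unlike: one ends on the carbon with the ester group, the other on the carbon with the aryl ring.

What would you expect from the structures alone? The forecaster reasoned that forming furan would carry the fragmentation through a single concerted transition state with no intermediate. It expected C8-C4 to lengthen first, since the carbonyl of the ester group could accept electron density from a partly broken bond. The aryl ring on C5 should help more weakly, and C2-C5 would lag somewhat behind. The forecaster reasoned that the bicycle was primed to lose furan. It expected the ester group to lower the cost of weakening the first bond, and it judged the height of the barrier from these two points. The forecaster pictured the transition state near the middle of the path, with both bonds stretched and neither one broken.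

Now let us follow the path itself, and first fix our terms. For everything that comes next, unless something else is named, an energy here is an electronic energy at B3LYP-D3(BJ)/def2-SVP in the gas phase, and a barrier is counted from the minimum at the reactant end of the path. Charges are IAO charges and bond orders are Wiberg bond orders in the IAO basis. Two numbers are worth watching for each breaking bond: its length and its bond order.

Take a point on the climb and look at the two bonds that must break. 26% into the stretch of the path in which the bonds change, the electronic energy at B3LYP-D3(BJ)/def2-SVP in the gas phase stands at 28.6 kcal/mol above the minimum at the reactant end of the path; C2-C5 is 2.15 Å long (bond order 0.55), C8-C4 is 1.65 Å long (0.82).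

Where is the top of the climb? The transition state lies at 50% of the stretch of the path in which the bonds change. And how high is that top? The calculation gives the saddle point a barrier of 34.6 kcal/mol in electronic energy above the minimum at the reactant end of the path at B3LYP-D3(BJ)/def2-SVP in the gas phase. Beside it stands a barrier of 40.9 kcal/mol in electronic energy above the minimum at the reactant end of the path at ωB97M-V/def2-TZVP//B3LYP-D3(BJ)/def2-SVP in the gas phase. The blind forecast of 27.0 kcal/mol for the barrier in electronic energy above the minimum at the reactant end of the path at B3LYP-D3(BJ)/def2-SVP in the gas phase lies 7.6 kcal/mol under the calculated value.

Now the position of the saddle point. The blind forecast that the transition state would be central does not hold: judged by how far the bond changes have come, the transition state is late.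

Do the two breaking bonds go together, or one after the other? Compare the places on the path where each has done its share: C2-C5 reaches half of its change at 32% of the stretch of the path in which the bonds change, while C8-C4 reaches half of its change at 52% of that stretch. The blind forecast that C8-C4 would change before C2-C5 along the path does not hold: along the path C2-C5 changes before C8-C4. The forecast that the path would run in one stage holds: along the path the bonds change in one stage.

Now go past the saddle point and look at the same two bonds again, on the way down.

74% into the stretch of the path in which the bonds change, the electronic energy at B3LYP-D3(BJ)/def2-SVP in the gas phase stands at 29.1 kcal/mol above the minimum at the reactant end of the path; C2-C5 is 2.71 Å long (bond order 0.08), C8-C4 is 2.29 Å long (0.16).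

The point at 74% of that stretch is not the path's end: its energy stands 19.4 kcal/mol above the minimum at the product end of the path. The calculation finds a reaction energy in electronic energy between the minima at the two ends of the path at B3LYP-D3(BJ)/def2-SVP in the gas phase that comes to 9.7 kcal/mol.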